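`C[C@@]1(O)C[N:6]2C[C@@H:4]12`

Notes to self on the proton shift. The ring in which the bonds change has three atoms at the saddle point: C4, H4 and N6. C4 and N6 are bonded to each other in the reactant `C[C@@]1(O)C[N:6]2C[C@@H:4]12`, where both sit at the junction of the bicycle, and H4 hangs on C4. In the product `C[C@@]1(O)C[NH+:6]2C[C-:4]12` the same hydrogen sits on N6. Two bonds change: C4-H4 breaks and N6-H4 forms. As drawn, N6 ends up with a formal positive charge and C4 with a formal negative one, on neighbouring atoms; the methyl group, the hydroxyl group and the rest of the skeleton are drawn the same on both sides. Whole step with labels: `C[C@@]1(O)C[N:6]2C[C@@H:4]12>>C[C@@]1(O)C[NH+:6]2C[C-:4]12`.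

The saddle point and the minima on both sides were optimised at B3LYP-D3(BJ)/def2-SVP; the other two levels are single points on those geometries. Questions to keep open: how high is the barrier for moving H4 across, and how much does that number move when the level changes?

Convention for these notes: unless something else is named, an energy here is an electronic energy at B3LYP-D3(BJ)/def2-SVP in the gas phase, and a barrier is counted from the minimum at the reactant end of the path.

Barriers, for the hop of H4 from C4 to N6: with the saddle point and the minima on both sides kept as optimised at B3LYP-D3(BJ)/def2-SVP, the barrier in electronic energy above the minimum at the reactant end of the path in the gas phase comes to 58.5 kcal/mol at M06-2X/def2-TZVP, 56.6 kcal/mol at ωB97M-V/def2-TZVP and 57.7 kcal/mol at B3LYP-D3(BJ)/def2-SVP.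

Reaction energies next, starting with the geometry's own level, where the calculation gives a reaction energy of 40.1 kcal/mol in electronic energy between the minima at the two ends of the path at B3LYP-D3(BJ)/def2-SVP in the gas phase. The first single-point level gives a reaction energy of 41.3 kcal/mol in electronic energy between the minima at the two ends of the path at M06-2X/def2-TZVP//B3LYP-D3(BJ)/def2-SVP in the gas phase. The second single-point level gives a reaction energy of 39.6 kcal/mol in electronic energy between the minima at the two ends of the path at ωB97M-V/def2-TZVP//B3LYP-D3(BJ)/def2-SVP in the gas phase.

Now the shifts of the barrier against the geometry's own level, same order of levels. According to the calculation, going from B3LYP-D3(BJ)/def2-SVP to M06-2X/def2-TZVP//B3LYP-D3(BJ)/def2-SVP, in electronic energy in the gas phase, moves the barrier, counted from the minimum at the reactant end of the path, by 0.8 kcal/mol, which counts as about the same. For the other functional, going from B3LYP-D3(BJ)/def2-SVP to ωB97M-V/def2-TZVP//B3LYP-D3(BJ)/def2-SVP, in electronic energy in the gas phase, lowers the barrier, counted from the minimum at the reactant end of the path, by 1.1 kcal/mol.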